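On seeing `C[C:6](C)(C)[C:3](=O)[CH:2]=[C:7]=N` beside `[H]/N=[C:7](\[CH:2]=[C:3]=O)[C:6](C)(C)C`, the forecaster thought of a shift of the tert-butyl group from one carbon of a cumulated chain to the next but one. The forecaster pictured a four-centred arrangement in which C6 would bridge C3 and C7 over the methine carbon C2. The forecaster reasoned that a saturated migrating carbon has no lone pair to ease such a shift, so the step should be intrinsically demanding. The forecaster argued that the transition state would carry some cationic character on C6, and that the three methyl groups would stabilise this character. On balance the forecaster expected a barrier that would be demanding but within reach in a hot gas. The forecaster judged the two sides to be close in energy, so the transition state should be central. For the geometry, the forecaster expected both bonds to C6 to be stretched beyond ordinary single bonds, and it expected the forming bond to be slightly the longer of the two.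

The drawn structures fix the bookkeeping, as the labelled reaction `C[C:6](C)(C)[C:3](=O)[CH:2]=[C:7]=N>>[H]/N=[C:7](\[CH:2]=[C:3]=O)[C:6](C)(C)C` shows. In the reactant C6 is bonded to the carbonyl carbon C3, and C7 is the central carbon of the ketenimine unit. In the product C6 is bonded to C7, now an imine carbon, and C3 has become the central carbon of a ketene. Between the two pictures C6-C7 forms and C6-C3 breaks. The reacting atoms C6, C3, C2 and C7 make up a ring of four atoms at the saddle point.

The geometry of that ring comes next. The calculation gives C6-C7 at 2.32 Å and C6-C3 at 2.36 Å at the transition state. How much bonding remains at these distances is a question of bond orders, and a convention is needed: the charges are IAO charges and the bond orders are of Wiberg's kind, in the IAO basis, at B3LYP-D3(BJ)/def2-SVP on the data set's geometries. The calculation gives C6-C7 with a bond order of 0.33 at the transition state and C6-C3 with a bond order of 0.29. The two bonds of the chain that flank C2 appear as C3-C2 with a bond order of 1.38 and C2-C7 with a bond order of 1.31. On how much of its change each bond to C6 has made: C6-C7 has made 34% of its change in bond order, and C6-C3 has made 70% of its change in bond order. On the pair of them: the two forming and breaking bonds have made 52% of their change in bond order on average. The calculation also gives a synchronicity of 0.65 at the transition state. The question of cationic character on the migrating carbon is addressed by the charges, for which the calculation gives -0.06 e on C6 at the transition state, with 0.41 e on C3 and 0.27 e on C7. By this measure the forecast of some cationic character on C6 does not hold.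

With the geometry described, the energies can be taken up, under this convention: barriers are counted from the reactant as the data set optimised it on its own; unless something else is named they are given in electronic energy, in the gas phase, at B3LYP-D3/TZVP. The RGD1 data set gives the energies, at B3LYP-D3/TZVP; ours, on the set's geometries, are the bond orders and charges, at B3LYP-D3(BJ)/def2-SVP; the set assigned the saddle point to this reaction with a trained classifier, and it reports no path followed from it at a DFT level. For the shift of the tert-butyl group the calculation gives a barrier of 69.9 kcal/mol in electronic energy at B3LYP-D3/TZVP in the gas phase (above the reactant as the data set optimised it on its own). The balance between the two sides is a reaction energy of -0.5 kcal/mol in electronic energy at B3LYP-D3/TZVP in the gas phase (between the molecules of the two sides, each as the data set optimised it on its own). For the back reaction the calculation gives a 70.4 kcal/mol reverse barrier in electronic energy at B3LYP-D3/TZVP in the gas phase (above the product as the data set optimised it on its own).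

The verdicts can now be set down item by item. On the position of the saddle point: the blind forecast that the transition state would be central holds: this is a central transition state. On the forming bond: the blind forecast of 2.15 Å for C6-C7 at the transition state came out 0.17 Å too short. On the breaking bond: the forecast of 2.05 Å for C6-C3 came out 0.31 Å too short. On the height of the barrier: the blind forecast of 35.0 kcal/mol for the barrier in electronic energy at B3LYP-D3/TZVP in the gas phase (above the reactant as the data set optimised it on its own) came out 34.9 kcal/mol too low.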